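How far can the median of a class stand in for one of its members? Let us try that question on a case we can draw from end to end.

We put up the reactant `C[CH:1](C)[C:7](C)(N)[CH2:6][OH:4]` and the product `C[CH:1](C)[CH2:6][C:7](C)(N)[OH:4]`. In the reactant C7 is a quaternary carbon: it holds a methyl group, an amino group, the isopropyl carbon C1 and the methylene carbon C6, and C6 holds the oxygen O4. In the product C6 stands between C1 and C7, and O4 is bonded to C7, beside the amino group. We read the changes off the two drawings. C7-C1 breaks and C6-O4 breaks. C1-C6 forms and C7-O4 forms. The isopropyl group and the oxygen trade places across the C7 to C6 link, and the reacting atoms C1, C6, O4 and C7 form a ring of four atoms at the transition state.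

What do we have to lean on before this molecule itself is treated? We have a set of relatives.

What makes these reactions one class: C1-C6 and C7-O4 form, and C7-C1 and C6-O4 break; one reactant molecule; the RGD1 data set, computed anew at B3LYP-D3(BJ)/def2-SVP. Nothing else is shared by rule. The numbers of the class are counted over the 57 reactions of this class from the RGD1 data set that we have computed anew, each with a path of our own that joins its two ends.

Before an energy goes on the board we fix the convention: the level is ωB97M-V/def2-TZVP//B3LYP-D3(BJ)/def2-SVP in the gas phase and the energies are given in electronic energy, unless something else is named; a barrier is counted from the minimum at the reactant end of the path. How high do the relatives lie? Counted over them, we get a median barrier of the class of 86.7 kcal/mol in electronic energy above the minimum at the reactant end of the path. That median is our anchor; it is not this reaction's barrier.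

What does the card say for our amino alcohol, and how far off is it? Here the class card's estimate of 86.6 kcal/mol for the barrier in electronic energy above the minimum at the reactant end of the path at ωB97M-V/def2-TZVP//B3LYP-D3(BJ)/def2-SVP in the gas phase, made without this reaction, came out 6.7 kcal/mol too low. How well does this way of estimating do across the set? It carries a mean absolute error of 4.1 kcal/mol for the card's own estimate of the barrier in electronic energy (the median of the other members), each member left out in turn, and for 32% of the members the left-out estimate lies within two kcal/mol of the calculated barrier.

Now the molecule's own energies. For the swap itself the calculation finds a barrier of 93.3 kcal/mol in electronic energy above the minimum at the reactant end of the path at ωB97M-V/def2-TZVP//B3LYP-D3(BJ)/def2-SVP in the gas phase. Between the two ends we have a reaction energy of -6.6 kcal/mol in electronic energy between the minima at the two ends of the path at ωB97M-V/def2-TZVP//B3LYP-D3(BJ)/def2-SVP in the gas phase.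

The lengths remain. Where do the four bonds stand at the saddle point? The optimised structure has lengths of 2.12 Å for C1-C6 and 2.34 Å for C7-O4 and 2.36 Å for C7-C1 and 1.98 Å for C6-O4 at the transition state. How does the card do on them? For the two forming bonds, the class card's estimate of 2.16 Å for C1-C6 at the transition state, made without this reaction, came out 0.04 Å too long, and the class card's estimate of 2.39 Å for C7-O4 at the transition state, made without this reaction, came out 0.05 Å too long. For the two breaking bonds, the class card's estimate of 2.23 Å for C7-C1 at the transition state, made without this reaction, came out 0.13 Å too short, and the class card's estimate of 2.18 Å for C6-O4 at the transition state, made without this reaction, came out 0.20 Å too long. What range does the set span for the carbon-oxygen bond that breaks? It runs between a 10th-percentile C6-O4 length of 1.93 Å at the transition states of the class and a 90th-percentile C6-O4 length of 2.46 Å.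

Lengths of unlike bonds do not tell us directly how far a bond has come, so we turn to bond orders: the bond orders are of Wiberg's kind, in the IAO basis, at B3LYP-D3(BJ)/def2-SVP. Which of the two new bonds has come further? By that count, at the transition state, C1-C6 is further along than C7-O4. And where along the path does the saddle point lie? In the calculation the saddle point is central.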